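Let us begin with the groups on the board, in `n1c2c(ccc1)[nH]c(n2)NC(c1ccc(-[c:11]2[n:4][n:8][c:10](C)[n:1][n:6]2)cc1)=O.[CH:5]1=[CH:9][C@H]2C[C@@H]1CC2>>n1c2nc(NC(=O)c3ccc([C@@:11]45[N:4]=[N:8][C@:10]([N:1]=[N:6]5)([C@H:9]5[C@H]6C[C@H](CC6)[C@H:5]54)C)cc3)[nH]c2ccc1`. In the substrate the six-membered ring holds four nitrogens, N1, N4, N6 and N8, and two carbons. C10 carries a methyl group, and C11 carries an aryl ring that bears the amide. In the norbornene, C5 and C9 are the two alkene carbons, each with one hydrogen and each bonded to a bridgehead carbon.

What must change? Two bonds form, C11-C5 and C10-C9. C5-C9 becomes a single bond, while N8-N4 and N6-N1 each rise to a double bond. The reaction is a cycloaddition of an alkene to a tetrazine, as far as the bicycle that still holds nitrogen.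

What can we say from the drawing? The forecaster was shown the structures, the bonds that change, the method and the questions, and no number. The forecaster reasoned that the four ring nitrogens would keep the acceptor orbital of the ring low. It reasoned that the bent alkene should be well prepared to pyramidalise. The forecaster argued that both features should favour the reaction. The forecaster judged that the methyl group would donate slightly. It thought that the aryl group would give up some conjugation as C11 pyramidalises, and it judged this tetrazine less reactive than the parent compound.

For the two forming bonds, the forecaster expected a small difference between inequivalent ends. It reasoned that C10 should pyramidalise without sacrificing conjugation, and it expected C11 to stay flatter. The forecaster expected C10-C9 to be the shorter bond at the transition state and C11-C5 the longer. The coordinates and energies were computed with OrbMol v2 (a neural network potential). The potential was built to copy ωB97M-V/def2-TZVPD. A small network taught on similar steps at the potential's target DFT level corrected geometries and energies alike.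

Now we turn to the saddle point itself. The optimised structure has a C11-C5 separation of 2.19 Å and C10-C9 at 2.15 Å in the transition state. The forecast of 2.27 Å for C11-C5 turned out 0.08 Å too long. On the methyl side, the guess of 2.15 Å for C10-C9 turned out right to the printed digit.

How far has each bond changed in this one picture? Bond orders (Wiberg) and charges are from GFN2-xTB. For the two new contacts we read a C11-C5 bond order of 0.27 in the transition state and a C10-C9 bond order of 0.30. The alkene of the norbornene shows a C5-C9 bond order of 1.52. Between the ring nitrogens we find an N8-N4 bond order of 1.51 and an N6-N1 bond order of 1.56.

That leaves the energy, and we should say what kind we mean. The measure is gas-phase electronic energy, from the two partners' complex. How high is the climb? The computation shows a 14.6 kcal/mol barrier. The blind forecast of 15.0 kcal/mol for the barrier ended up 0.4 kcal/mol too high. And where does the step come out? The computed structures give a reaction energy of -22.6 kcal/mol between the two end minima. Just one starting conformer and arrangement of the partners was followed.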